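`C[Si](C)(C)[N:8]=[N+:2]=[N-:1].O=[N+]([O-])[CH:5]=[CH2:7]`

The question: which bonds change, and between which labelled atoms, when this azide adds to this alkene, and what barrier does the step have?

As drawn, a trimethylsilyl group sits on N8, one end of the azide `C[Si](C)(C)[N:8]=[N+:2]=[N-:1]`, and a nitro group sits on C5 of the alkene `O=[N+]([O-])[CH:5]=[CH2:7]`. The whole reaction as drawn is `C[Si](C)(C)[N:8]=[N+:2]=[N-:1].O=[N+]([O-])[CH:5]=[CH2:7]>>C[Si](C)(C)[N:8]1[N:2]=[N:1][CH2:7][C@@H:5]1[N+](=O)[O-]`. The step drawn here, read from left to right, is a 1,3-dipolar cycloaddition of an azide to an alkene.

The azide is trimethylsilyl azide, a chain of three nitrogens in the sequence N8, N2, N1. N8 is bonded to silicon and carries a double bond to N2. N2, the central atom, has a formal positive charge, and N1, the free end of the chain, has a formal negative charge and bears nothing else. The alkene is nitroethene. C5 bears one hydrogen and is bonded to the nitrogen of the nitro group, and C7 is a methylene end with two hydrogens.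

Two bonds form: N8-C5 and N1-C7. The silyl-bearing nitrogen thus joins the nitro-bearing carbon, and the free nitrogen joins the methylene end. C5-C7 drops to a single bond, and N8-N2 drops to a single bond. N2-N1 is drawn as a double bond on both sides of the arrow.

The product holds a new five-membered ring of three nitrogens and two carbons, and the formal charges on N2 and N1 are gone. N8 keeps its silyl group inside the ring, and C5 now bears the nitro group as a drawn stereocentre.

Counted from the separated molecules: electronic energies, gas phase, geometries from B3LYP-D3(BJ)/def2-SVP throughout. This step's barrier reads 10.1 kcal/mol at B3LYP-D3(BJ)/def2-SVP and 17.2 kcal/mol at ωB97M-V/def2-TZVP, a move by +7.1 kcal/mol. For that change the class's median is +6.3 kcal/mol over 443 steps computed alike; eight of ten lie between +5.4 kcal/mol and +7.2 kcal/mol; this step lies inside that span. The barrier at B3LYP-D3(BJ)/def2-SVP with the class's median added came within 0.9 kcal/mol of the barrier at ωB97M-V/def2-TZVP in eight of ten or more of these steps: allow for as much on a next step of the class. This step's own sum, 16.4 kcal/mol, misses its barrier at ωB97M-V/def2-TZVP by 0.8 kcal/mol: within the allowance.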